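Question: follow the ring closure of `C/C(N)=C/C=C(\C)N` to `CC1(N)C=CC1(C)N` along its path, and say where the transition state lies and how high the barrier is.

Start with the groups on the reacting atoms. In the labelled reactant `C/[C:3](N)=[CH:7]/[CH:5]=[C:4](\C)N` four carbon atoms make up the chain C3, C7, C5, C4. The end atoms C3 and C4 each carry a methyl group and an amino group. The inner atoms C7 and C5 each carry one hydrogen atom. In the product `C[C:3]1(N)[CH:7]=[CH:5][C:4]1(C)N` the same four atoms make up a ring, and the methyl and amino groups now stand on ring atoms that have four single bonds.

The bonds to be changed can be read off the two drawings. C4-C3 forms. C4-C5 drops to a single bond. C3-C7 drops to a single bond as well. C5-C7 rises to a double bond. Nothing is broken outright, and the reacting atoms at the transition state form a ring of four atoms.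

What would one expect from the structures alone? The forecaster reasoned that the two ends would turn in the same sense in a single twisting motion, so that all four bonds should change in one stage through one transition state. The forecaster argued that the amino groups stabilize the open chain by conjugation with the double bonds, and that this support would be gone once they stand on saturated carbon atoms. It reasoned that the closure should therefore be more endothermic, which would push the transition state toward the product geometry. The forecaster thought that the lone pairs of the amino groups could ease the twisting somewhat, so that the barrier should not be extreme.

Two conventions are needed for the walk along the path: barriers are counted from the minimum at the reactant end of the path; unless something else is named they are given in electronic energy, in the gas phase, at B3LYP-D3(BJ)/def2-SVP, and bond orders are Wiberg bond orders in the IAO basis.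

The thing to watch is the distance between the two end atoms. The calculation gives a starting picture in which at 1% of the stretch of the path in which the bonds change the electronic energy at B3LYP-D3(BJ)/def2-SVP in the gas phase is 34.2 kcal/mol above the minimum at the reactant end of the path, with C4-C3 at 2.58 Å (bond order 0.09). Next, look at the same pair of atoms at the other end of the stretch, where at 100% of that stretch the energy is 29.1 kcal/mol, with C4-C3 at 1.71 Å (bond order 0.84).

How high is the top between these two points? The calculation gives a barrier of 46.7 kcal/mol in electronic energy above the minimum at the reactant end of the path at B3LYP-D3(BJ)/def2-SVP in the gas phase. On the same geometries it gives a barrier of 48.0 kcal/mol in electronic energy above the minimum at the reactant end of the path at ωB97M-V/def2-TZVP//B3LYP-D3(BJ)/def2-SVP in the gas phase. On the height, the blind forecast of 38.0 kcal/mol for the barrier in electronic energy above the minimum at the reactant end of the path at B3LYP-D3(BJ)/def2-SVP in the gas phase came out 8.7 kcal/mol too low.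

Where does the top lie? According to the calculation, the transition state lies at 48% of the stretch of the path in which the bonds change. On its position, the blind forecast that the transition state would be late does not hold: judged by how far the bond changes have come, the transition state is central.

Do the bonds change in one go or in separate episodes? On this point, the forecast that the path would run in one stage holds: along the path the bonds change in one stage.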